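`C=C[C:9]#[N+:8][O-:7].COC[C:2](C(F)F)=[O:3]`

What does putting a vinyl group in place of a hydrogen on C9 do to a ring closure that makes a new bond at that very carbon? The vinyl member is drawn as `C=C[C:9]#[N+:8][O-:7].COC[C:2](C(F)F)=[O:3]>>C=C[C:9]1=[N:8][O:7][C@@:2](COC)(C(F)F)[O:3]1`. The hydrogen member starts instead from `[CH:9]#[N+:8][O-:7]`, and its partner is the same ketone, `COC[C:2](=[O:3])C(F)F`. Reading the drawing of the vinyl member, C9-O3 forms, O7-C2 forms, C9-N8 drops from a triple to a double bond, and O3-C2 drops to a single bond. The new ring has five atoms: C9, N8, O7, C2 and O3. The varied group therefore sits directly on an atom that gains a bond, while C2 and O7 lie at the other end of the forming ring.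

A careful reader needs several things established here. How high is each barrier? How long are the two forming bonds at each transition state? What charge sits on the reacting atoms, and where does the step end? The energies need a stated basis: energies are given in electronic energy at ωB97M-V/def2-TZVP//B3LYP-D3(BJ)/def2-SVP in the gas phase, unless something else is named, and a barrier is counted from the separated molecules. For the barrier itself, going from the hydrogen member to the vinyl member lowers the barrier in electronic energy above the separated molecules at ωB97M-V/def2-TZVP//B3LYP-D3(BJ)/def2-SVP in the gas phase by 5.3 kcal/mol, from 12.8 kcal/mol to 7.5 kcal/mol.

That figure leaves the transition states still to be inspected, and the charges need a definition too: the bond orders are of Wiberg's kind, in the IAO basis and the charges are IAO charges, at B3LYP-D3(BJ)/def2-SVP. Where on the path do the two saddle points stand? The transition state is early in both members.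

The vinyl group stands on C9, and the bond to ask about is C9-O3, beside its partner O7-C2. In the optimised structure, C9-O3 at the transition state of the vinyl member, 2.00 Å, is shorter than O7-C2, 2.10 Å. Turning to the hydrogen member, O7-C2 at the transition state of the hydrogen member, 2.08 Å, is longer than C9-O3, 1.99 Å. Which of the pair has come further in that member? At the transition state of the hydrogen member, O7-C2 and C9-O3 are about equally far along. Set side by side, the two members are about the same in the C9-O3 distance, the O7-C2 distance, the charge on O3 and the charge on C2, all at the transition state.

What, then, of the atom that carries the change? At C9, the charge on C9 at the transition state of the vinyl member, 0.20 e, is more positive than that at the transition state of the hydrogen member, 0.02 e. And on O7, two atoms along the chain from C9? Here the charge on O7 at the transition state of the vinyl member, -0.35 e, is more negative than that at the transition state of the hydrogen member, -0.32 e.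

Where does each member finish once the ring is closed? The reaction energy in electronic energy between the separate, relaxed molecules of the two sides at ωB97M-V/def2-TZVP//B3LYP-D3(BJ)/def2-SVP in the gas phase for the vinyl member, -44.4 kcal/mol, is lower than that for the hydrogen member, -41.6 kcal/mol. One check remains, the barrier taken from the method of the geometries. The barrier in electronic energy above the separated molecules at B3LYP-D3(BJ)/def2-SVP in the gas phase for the vinyl member, 4.9 kcal/mol, is lower than that for the hydrogen member, 10.3 kcal/mol.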